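Start with what you can read off the drawing: `C/[CH:9]=[CH:6]/[CH2:1][O:2]/[CH:8]=[CH:7]/Oc1ccccc1>>C[C@H:9]([CH:6]=[CH2:1])[C@H:7](Oc1ccccc1)[CH:8]=[O:2]`. On the left, C9 carries a methyl group and is double-bonded to C6. C6 is joined to the methylene carbon C1, and C1 is bonded to the ether oxygen O2. On the other side of O2 stands C8, double-bonded to C7, and C7 carries a phenoxy group. On the right, O2 sits on C8 as an aldehyde oxygen, C1 is a terminal methylene, and C9 and C7 are joined to each other.

As drawn, from left to right, this step is a Claisen-type [3,3]-sigmatropic rearrangement of an allyl vinyl or allyl aryl ether, sulfide or amine.

Which bonds change? C7-C9 forms and O2-C1 breaks. C8-O2 rises to a double bond, C1-C6 rises to a double bond, C7-C8 drops to a single bond, and C6-C9 drops to a single bond. At the transition state the reacting atoms O2, C1, C6, C9, C7 and C8 form a ring of six atoms, in a chair shape.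

What would you forecast from the structures alone? The forecaster reasoned that the phenoxy group on C7 should ease the step somewhat. The methyl group on C9 was thought to have a small similar effect. Its resistance to the approach of C7 should nearly cancel that effect. Net, the barrier should lie a little below that of the bare parent system. The forecaster pictured a loose transition state. The forecaster concluded that O2-C1 would break ahead of the formation of C7-C9. The transition state should sit near the middle of the path since the reaction should be moderately exothermic. The forecaster expected a single stage through one saddle with no intermediate.

Now to the calculation. What follows is electronic energy at B3LYP-D3(BJ)/def2-SVP in the gas phase, with each barrier counted from the minimum at the reactant end of the path, wherever nothing else is named. By bond order is meant the Wiberg bond order in the IAO basis, by charge the IAO charge.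

Keep your eye on C7-C9 and O2-C1. 24% into the stretch of the path in which the bonds change, the electronic energy at B3LYP-D3(BJ)/def2-SVP in the gas phase stands at 17.9 kcal/mol above the minimum at the reactant end of the path; C7-C9 is 2.53 Å long (bond order 0.12), O2-C1 is 1.75 Å long (0.65).

Where does the transition state lie? 42% of the stretch of the path in which the bonds change lies before the transition state. The blind forecast that the transition state would be central holds: the two forming and breaking bonds have made 44% of their change in bond order at the transition state, on average: by that measure (under 40% early, over 60% late) it is central; where it lies on the way, in per cent of the stretch, is another measure.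

How high is the climb? The calculation gives a barrier that comes to 27.7 kcal/mol in electronic energy above the minimum at the reactant end of the path at ωB97M-V/def2-TZVP//B3LYP-D3(BJ)/def2-SVP in the gas phase. Beside it stands a barrier that comes to 21.6 kcal/mol in electronic energy above the minimum at the reactant end of the path at B3LYP-D3(BJ)/def2-SVP in the gas phase. The blind forecast of 27.0 kcal/mol for the barrier in electronic energy above the minimum at the reactant end of the path at B3LYP-D3(BJ)/def2-SVP in the gas phase turned out 5.4 kcal/mol too high.

Do the two bonds change together or one after the other? O2-C1 has made half of its change by 36% of the stretch of the path in which the bonds change, and C7-C9 has made half of its change by 59% of that stretch. At the transition state, C7-C9 is less advanced than O2-C1. The blind forecast that O2-C1 would change before C7-C9 along the path holds: along the path O2-C1 changes before C7-C9.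

And how many stages are there? The forecast that the path would run in one stage holds: the path runs in one stage.

Look once more at C7-C9 and O2-C1. 48% into the stretch of the path in which the bonds change, the electronic energy at B3LYP-D3(BJ)/def2-SVP in the gas phase stands at 21.2 kcal/mol above the minimum at the reactant end of the path; C7-C9 is 2.31 Å long (bond order 0.35), O2-C1 is 2.07 Å long (0.30).

The point at 48% of that stretch is not the path's end: its energy stands 38.0 kcal/mol above the minimum at the product end of the path. The step closes with a reaction energy that comes to -16.8 kcal/mol in electronic energy between the minima at the two ends of the path at B3LYP-D3(BJ)/def2-SVP in the gas phase.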